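`Clc1ccc([N:2]=[N+:1]=[N-:5])cc1.C[C:3](C)=[CH2:6]`

The bonds to be made and broken among N2, N1, N5, C3 and C6 can be read from the drawn step: `Clc1ccc([N:2]=[N+:1]=[N-:5])cc1.C[C:3](C)=[CH2:6]>>C[C:3]1(C)[N:5]=[N:1][N:2](c2ccc(Cl)cc2)[CH2:6]1`. The step drawn here, read from left to right, is a 1,3-dipolar cycloaddition of an azide to an alkene. On the left stand two separate neutral molecules. One is para-chlorophenyl azide, a benzene ring with a chlorine atom para to a chain of three nitrogen atoms. N2 is the end of that chain attached to the ring, N1 in the middle carries a formal positive charge, and N5 at the free end carries a formal negative charge. The other is isobutene, whose double bond C6-C3 joins a methylene end, C6, to C3, which bears two methyl groups. C6 carries two hydrogens and C3 none, so the two ends of the alkene are distinct, and the drawing pairs each with a particular nitrogen. On the right stands one neutral molecule, a five-membered ring of C3, N5, N1, N2 and C6 with no formal charges. The new bonds are N2-C6 and N5-C3: the nitrogen carrying the aryl group is joined to the methylene end, and the terminal nitrogen to the carbon with the two methyl groups. N2-N1 drops to a single bond, and C6-C3 drops to a single bond. The one double bond drawn in the ring lies between N5 and N1. In this class two molecules become one; the geometries, the harmonic frequencies and the energies all come from one level, B3LYP-D3(BJ)/def2-SVP in the gas phase; the two reaction energies told here are taken between the separate, relaxed molecules of the two sides, as the product side's energy less the reactant side's; free energies are for ideal gases at 298.15 K, each species at 1 atm. The electronic reaction energy of this step, -29.1 kcal/mol, becomes -12.7 kcal/mol in free energy: the correction amounts to +16.4 kcal/mol. Two molecules end as one, so free motion has turned into vibration: the entropy term alone comes to +13.3 kcal/mol; the remaining +3.1 kcal/mol of the correction comes from zero-point energy and thermal enthalpy. Over 22,021 computed steps of every class in which two molecules become one (up to 28 non-hydrogen atoms), the corrections centre on a median of +18.1 kcal/mol, with four in five between +16.1 kcal/mol and +19.7 kcal/mol; so a step of no known class is estimated by its electronic reaction energy plus 18.1 kcal/mol, with 2.0 kcal/mol as the margin. The margin is too narrow for some kinds of joining, though, whose correction is only about 15 kcal/mol. For the 636 steps counted in this class alone the correction has a median of +17.5 kcal/mol and spans +16.6 kcal/mol to +18.5 kcal/mol in four cases of five; this step lies under that range. The reaction energy in free energy of a further step of this class is estimated by its electronic reaction energy plus 17.5 kcal/mol, the margin being 1.0 kcal/mol, as far as that range reaches from the median; the margins told here describe the correction's spread, not the reaction energy's accuracy. For this step the count of molecules alone leads to -11.0 kcal/mol, the calculation to -12.7 kcal/mol: a gap of 1.7 kcal/mol, inside the count's margin of 2.0 kcal/mol. With the class's median instead, -29.1 kcal/mol plus 17.5 kcal/mol makes -11.6 kcal/mol, 1.1 kcal/mol away from the computed -12.7 kcal/mol, outside the class's margin of 1.0 kcal/mol; here the class's rule comes nearer.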